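`CC[N:7]=[N+:2]=[N-:5].C1COC(C[C:1]#[CH:3])O1>>CC[n:7]1[n:2][n:5][cH:3][c:1]1CC1OCCO1`

`CC[N:7]=[N+:2]=[N-:5].COC(=O)CC[C:1]#[CH:3]>>CC[n:7]1[n:2][n:5][cH:3][c:1]1CCC(=O)OC`

Taken from left to right as drawn, the one reaction is a 1,3-dipolar cycloaddition of an azide to an alkyne and so is the other.

Single change between the two structures: the 1,3-dioxolan-2-yl member carries a 1,3-dioxolan-2-yl group where the (methoxycarbonyl)methyl member carries a (methoxycarbonyl)methyl group. Left-hand side, both members: ethyl azide, a chain N7, N2, N5 with the ethyl group on N7, a formal plus on N2 and a formal minus on N5; and a terminal alkyne, C1 triple-bonded to C3, with the hydrogen on C3. Right-hand side: one molecule, built on a five-membered triazole ring running N7, N2, N5, C3, C1 and back to N7, with the formal charges gone. New on the right: N7-C1 and N5-C3, two bonds that the left-hand side lacks. Nothing is severed, but C1-C3 is a triple bond on the left and a ring bond on the right, and N7-N2 and N2-N5 are azide bonds on the left and ring bonds on the right. Position of the changed group: further off, on a methylene carbon bonded to C1. That methylene stands between the group and C1 on both sides, on the alkyne at the left and on the ring at the right.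

The four reaction energies are electronic energies, computed at B3LYP-D3(BJ)/def2-SVP; lower means more negative or less positive, and a lower member is named only where the two differ by more than 1.0 kcal/mol; reactants and products keep their gas-phase structures, and the solvent model is applied to these in a single-point calculation; both reaction energies are defined alike: the difference between the separate, relaxed molecules of the two sides, with the left-hand side subtracted.

The reaction energies in the gas phase are -79.2 kcal/mol (the 1,3-dioxolan-2-yl member) and -77.2 kcal/mol (the (methoxycarbonyl)methyl member): a difference of 2.0 kcal/mol, and the 1,3-dioxolan-2-yl member lies lower.

Taken in a conductor-like polarizable continuum model of toluene, the reaction energy is -79.6 kcal/mol in the 1,3-dioxolan-2-yl member's case and -77.8 kcal/mol in the (methoxycarbonyl)methyl member's: a difference of 1.8 kcal/mol, and the 1,3-dioxolan-2-yl member lies lower.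

The difference, the (methoxycarbonyl)methyl member's reaction energy less the 1,3-dioxolan-2-yl member's, is itself a reaction energy: that of a formal exchange, the (methoxycarbonyl)methyl member's reaction run forwards and the 1,3-dioxolan-2-yl member's run backwards.

The 1,3-dioxolan-2-yl member's reaction energy shifts by -0.4 kcal/mol between the gas phase and the conductor-like model of toluene; the (methoxycarbonyl)methyl member's shifts by -0.6 kcal/mol; that takes the difference from +2.0 kcal/mol to +1.8 kcal/mol: a change of 0.2 kcal/mol.

Within the class (420 counted pairs from 327 reactions), 0.2 kcal/mol is the median size of a difference's change, 0.6 kcal/mol that of a reaction energy's shift; in eight pairs out of ten the change is 0.6 kcal/mol or less; of 264 pairs with a lower member in the gas phase, that member is still the lower in the conductor-like model of toluene in 237, the other one in none, and the call is too close in 27; this pair was itself counted.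

For one more pair from the class, take the difference as it stands in the gas phase and use that value in the conductor-like model of toluene: eight pairs out of ten stay within 0.6 kcal/mol; the ranking is kept in 237 of 264 ranked pairs; single reaction energies are shifted at least twice as much, 0.6 kcal/mol against 0.2 kcal/mol in the median; what is measured is the change of medium, not the error of the continuum model.

This pair's own difference changes by 0.2 kcal/mol between the two settings, within the rule's 0.6 kcal/mol; and the 1,3-dioxolan-2-yl member keeps the lower reaction energy from the gas phase to the conductor-like model of toluene.

How often such an estimate holds was counted on some computed cases of the class; for further cases it may hold less often.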